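Bonds to make and break in `c1ccc(O[C:1]([CH:9]=[C:10]=[O:4])=[O:6])cc1.c1csc([CH:5]=[O:8])c1>>c1ccc(O[C:1]2=[CH:9][C:10](=[O:4])[O:8][C@@H:5](c3cccs3)[O:6]2)cc1`: O6-C5 and C10-O8 are the two new bonds, and none breaks. The step drawn here, read from left to right, is a [4+2] cycloaddition of an alpha-oxoketene with a carbonyl compound to a 1,3-dioxin-4-one.

The left-hand partner, `[O:4]=[C:10]=[CH:9][C:1](=[O:6])Oc1ccccc1`, is a phenyl ester. Its acyl carbon C1 carries the phenoxy oxygen, a double bond to O6, and a single bond to C9. C9 bears one hydrogen and a double bond to C10, and C10 has a double bond to O4, so C9, C10 and O4 are the ketene unit. The other partner, `[O:8]=[CH:5]c1cccs1`, is thiophene with an aldehyde group on the carbon next to sulfur: C5 bears that ring, one hydrogen and a double bond to O8. The chain O6, C1, C9, C10 is the four-atom component, and C5 with O8 is the two-atom component.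

O6-C5 closes one end of the chain onto the aldehyde carbon, and C10-O8 closes the other end onto the aldehyde oxygen. O6-C1 drops to a single bond. C1-C9 rises to a double bond. C9-C10 drops to a single bond, and so does C5-O8.

New in `[O:4]=[C:10]1[CH:9]=[C:1](Oc2ccccc2)[O:6][C@H:5](c2cccs2)[O:8]1` is a six-membered ring of C1, C9, C10, O8, C5 and O6. C5 now bears O6, O8, the thiophene ring and one hydrogen, and it is drawn with one defined configuration. C1 keeps the phenoxy group, and C10 now bears O8 beside its carbonyl oxygen O4.

Barriers from the complex of the two partners, in electronic energy, in the gas phase, on geometries optimised at B3LYP-D3(BJ)/def2-SVP. From the separated molecules this step's barrier at B3LYP-D3(BJ)/def2-SVP reads 1.0 kcal/mol; they first bind to a complex 9.7 kcal/mol below them, and from that complex the barriers here are counted. The depth of the complex is no sharp number here: in a double-zeta basis close partners borrow each other's basis functions, and that lowers both the complex and the transition state by a few kcal/mol against the separated molecules. From B3LYP-D3(BJ)/def2-SVP to B3LYP-D3(BJ)/def2-TZVP this step's barrier goes from 10.7 kcal/mol to 11.2 kcal/mol: by +0.5 kcal/mol. The 248 steps of its class computed alike show +1.7 kcal/mol in the median for that change, eight of ten between +0.8 kcal/mol and +2.4 kcal/mol: this step lies under the lower end of that span. What to allow for on a next step of this class computed alike: 0.9 kcal/mol around the barrier at B3LYP-D3(BJ)/def2-SVP with the class's median added, as in eight of ten or more of these steps. This step's own sum, 12.4 kcal/mol, misses its barrier at B3LYP-D3(BJ)/def2-TZVP by 1.2 kcal/mol: more than the allowance; with nothing added the two barriers lie 0.5 kcal/mol apart; this step is one of the 248 steps counted.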